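Let us start with what is on the board. The first partner is `CC([CH:7]=O)[C:5](N)=[O:6]`, the second is ammonia, `[NH3:2]`. In the first partner one carbon carries a methyl group and two carbonyl groups. One of them is the aldehyde at C7, which bears H7. The other is the primary amide at C5, with its oxygen O6 and its own amino group. The product is `CC([C:7](=O)[NH2:2])[CH:5](N)[OH:6]`. Reading across, three bonds form: C7-N2 forms, C5-H7 forms, and O6-H2 forms. Two bonds break: C7-H7 breaks and N2-H2 breaks. C5-O6 drops to a single bond. So the aldehyde carbon ends as an amide carbon, and the old amide carbon ends with a hydrogen, a hydroxyl group and an amino group on it. At the transition state the reacting atoms form a ring of six atoms.

What would we say with no computer at hand? We have a blind forecast to go by. The forecaster reasoned that a hydrogen shift between two carbonyl carbons with no base or metal to help should be very costly. It reasoned further that the amide carbon should be a poor place for H7 to land, so the barrier was expected to be large. On the sequence, the forecaster argued that nitrogen should bond to C7 at the start, so that the new tetrahedral centre could then expel H7. The forecaster thought that C5 would take H7 only once O6 was receiving H2, so C5-H7 was expected to come at the end. With the addition done before H7 moves, the forecaster expected a late transition state. It also pictured a path that would run in two stages over one saddle, addition with proton transfer and then the hydrogen shift.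

Now we walk the path. Two conventions before any number: the level is B3LYP-D3(BJ)/def2-SVP in the gas phase and the energies are given in electronic energy, unless something else is named; a barrier is counted from the complex of the two partners. Also, by bond order is meant the Wiberg bond order in the IAO basis.

We stop where the proton H2 sits between N2 and O6, and we look at what C7 is doing with its two partners there: 49% into the stretch of the path in which the bonds change, the electronic energy at B3LYP-D3(BJ)/def2-SVP in the gas phase stands at 34.0 kcal/mol above the complex of the two partners; C5-H7 is 2.14 Å long (bond order 0.01), C7-N2 is 1.56 Å long (0.78), O6-H2 is 1.26 Å long (0.37), C7-H7 is 1.16 Å long (0.83), N2-H2 is 1.30 Å long (0.53).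

Where is the top of the climb? In the calculation the transition state comes at 65% of the stretch of the path in which the bonds change. The height there is a barrier in electronic energy above the complex of the two partners at B3LYP-D3(BJ)/def2-SVP in the gas phase that comes to 52.6 kcal/mol. On the same geometries we also have a barrier in electronic energy above the complex of the two partners at ωB97M-V/def2-TZVP//B3LYP-D3(BJ)/def2-SVP in the gas phase that comes to 58.5 kcal/mol. On the height, the blind forecast of 45.0 kcal/mol for the barrier in electronic energy above the complex of the two partners at B3LYP-D3(BJ)/def2-SVP in the gas phase lies 7.6 kcal/mol under the calculated value.

Beyond the saddle, the atom to watch is H7, between C7 and C5: 74% into the stretch of the path in which the bonds change, the electronic energy at B3LYP-D3(BJ)/def2-SVP in the gas phase stands at 43.4 kcal/mol above the complex of the two partners; C5-H7 is 1.40 Å long (bond order 0.64), C7-N2 is 1.48 Å long (0.94), O6-H2 is 1.00 Å long (0.69), C7-H7 is 1.77 Å long (0.15), N2-H2 is 1.66 Å long (0.18).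

What about the sequence of the bond changes? For the bond to nitrogen, C7-N2 is half changed at 34% of the stretch of the path in which the bonds change. For the bond that takes up H7, C5-H7 is half changed at 70% of that stretch. The two bonds to H2 lie between these marks, and along the path N2-H2 and O6-H2 change together. The blind forecast that C7-N2 would change before C5-H7 along the path holds: along the path C7-N2 changes before C5-H7.

Regarding the place of the saddle, the forecast that the transition state would be late holds: judged by how far the bond changes have come, the transition state is late.

That leaves the shape of the path as a whole, and here the forecast that the path would run in two stages does not hold: the path has a single stage.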